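In `C1N(C(c2ccccc2C)=O)C[C@@H]2C[N:9](C[C@H]12)C1CCN(CC1)C(OCC)=O.O=C(NC)[CH2:7][Cl:3]>>CCOC(=O)N1CCC([N@@+:9]2([CH2:7]C(=O)NC)C[C@H]3CN(C(=O)c4ccccc4C)C[C@H]3C2)CC1.[Cl-:3]`, N9-C7 forms and C7-Cl3 breaks.

The step is an SN2 attack on an alkyl halide by a tertiary amine.

What surrounds the reacting atoms? N9 is a ring nitrogen with three carbon neighbours: two methylene carbons and a methine carbon that belongs to another ring. C7 carries two hydrogens, Cl3 and the carbonyl carbon of the methylamide group. The substrate holds two fused five-membered rings and a six-membered ring, and each of its other two nitrogens bears a carbonyl group. In the product, N9 has four carbon neighbours and a formal positive charge, and Cl3 is a chloride anion. Which of the two molecules gives up charge, and how much energy does the step cost?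

How far apart are the atoms of the two changing bonds at the saddle point? The chloroacetamide has C7-Cl3 measuring 1.79 Å at the reactant end of the path. The two changing bonds then show N9-C7 at 2.00 Å and C7-Cl3 at 2.37 Å at the saddle. The product side has N9-C7 at 1.51 Å in the path's last minimum.

Next come the bonds in terms of their electrons. Here, GFN2-xTB supplied charges and Wiberg bond orders. How far has each bond changed? The calculation finds N9-C7 with a bond order of 0.39 in the transition structure, and C7-Cl3 with a bond order of 0.46.

Which partner gives electrons as N9 and C7 meet, and which receives them? The substrate has given up charge at the transition state, and the chloroacetamide has taken up charge at the transition state.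

Finally, how high is the step? OrbMol v2 (a neural network potential) provided the energies and structures. In what comes now, gas-phase free energy (low modes treated after Grimme, at 298 K and 1 atm) is meant, measured from the isolated molecules, unless said otherwise. This step has a 39.2 kcal/mol barrier. The path started from one starting conformer. The potential mimics ωB97M-V with def2-TZVPD.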